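Let us look at what sits around the reacting atoms. We draw `Clc1ccc([N:5]=[N+:4]=[N-:1])cc1.C[CH:6]=[CH2:8]>>C[C@@H:6]1[N:1]=[N:4][N:5](c2ccc(Cl)cc2)[CH2:8]1` for the methyl member, and for the methoxy member the partner on the board becomes `[CH2:8]=[CH:6]OC`. The azide carries a para-chlorophenyl ring on N5, and N1 is its terminal nitrogen. In each alkene, C6 bears the group and C8 is the methylene end. N1-C6 forms and N5-C8 forms, so a ring of five atoms closes through N1, N4, N5, C8 and C6. The one change, methyl for methoxy, stands directly on C6, an atom that takes up a new bond.

What could we say from the drawing alone? The forecaster reasoned that N1 would be the electrophilic end of the azide and N5 the nucleophilic end. It expected a methoxy group to make C8 the nucleophilic carbon and to give C6 positive character. The forecaster concluded that this path would send nucleophilic C8 to nucleophilic N5, a mismatch of polarities. It expected the enol ether to lose its oxygen-alkene conjugation as C6 pyramidalized. The forecaster judged that a weak donor such as methyl would suffer less from the mismatch. The forecaster expected the methyl member to have the lower barrier, and it thought the methoxy donor would offset part of the mismatch. It guessed a size for that gap as well.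

For the energies, unless something else is named, an energy here is an electronic energy at ωB97M-V/def2-TZVP on geometries from B3LYP-D3(BJ)/def2-SVP in the gas phase and a barrier is counted from the separated molecules. The blind forecast that the methyl member would have the lower barrier holds: the barrier in electronic energy above the separated molecules at ωB97M-V/def2-TZVP//B3LYP-D3(BJ)/def2-SVP in the gas phase for the methoxy member, 23.7 kcal/mol, is higher than that for the methyl member, 20.0 kcal/mol. On the size of the gap, the blind forecast of 1.5 kcal/mol for the gap by which the methyl member would lie below the other, both barriers taken in electronic energy above the separated molecules at ωB97M-V/def2-TZVP//B3LYP-D3(BJ)/def2-SVP in the gas phase, came out 2.2 kcal/mol too small. Written as one line on the board, the barrier in electronic energy above the separated molecules at ωB97M-V/def2-TZVP//B3LYP-D3(BJ)/def2-SVP in the gas phase of the methoxy member lies 3.7 kcal/mol above that of the methyl member.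

Now we go to each member's transition state and take the reacting atoms one at a time. The bond orders are of Wiberg's kind, in the IAO basis and the charges are IAO charges, at B3LYP-D3(BJ)/def2-SVP. We ask how far N1-C6 and N5-C8 have come. The two members are about the same in the share of its change in bond order that N5-C8 has made, the share of its change in bond order that N1-C6 has made and the charge on N5, all at the transition state. We go to C6, the atom that holds the group: the charge on C6 at the transition state of the methoxy member, 0.06 e, is more positive than that at the transition state of the methyl member, -0.12 e. Its partner comes next: the charge on N1 at the transition state of the methoxy member, -0.19 e, is more negative than that at the transition state of the methyl member, -0.16 e. At the methylene end, the charge on C8 at the transition state of the methyl member, -0.24 e, is more positive than that at the transition state of the methoxy member, -0.28 e.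

Where along the path do these saddle points sit? The transition state is early in both members. And where does the step end, once the ring has closed? We write down that the reaction energy in electronic energy between the separate, relaxed molecules of the two sides at ωB97M-V/def2-TZVP//B3LYP-D3(BJ)/def2-SVP in the gas phase for the methyl member, -31.7 kcal/mol, is lower than that for the methoxy member, -29.2 kcal/mol. Finally, we set one last pair of barriers on the board: the barrier in electronic energy above the separated molecules at B3LYP-D3(BJ)/def2-SVP in the gas phase for the methyl member, 13.8 kcal/mol, is lower than that for the methoxy member, 17.3 kcal/mol.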